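Own notes, read off the drawing. In `C[Si](C)(C)C[Se:9]C`, Se9 carries a methyl group and a methylene carbon, and that methylene carbon bears the trimethylsilyl group, which puts silicon one carbon away from Se9. In `C[C:1](=[O:7])[O:8][OH:6]`, peracetic acid, C1 carries a methyl group, is double-bonded to O7 and single-bonded to O8, and the chain runs on from O8 to O6, with H6 at its end. The full step: `C[Si](C)(C)C[Se:9]C.C[C:1](=[O:7])[O:8][OH:6]>>C[Si](C)(C)C[Se@:9](C)=[O:6].C[C:1]([OH:7])=[O:8]`. The step drawn here, read from left to right, is an oxidation of a selenide to the selenoxide by a peracid. On the product side stand the selenoxide `C[Se@:9](=[O:6])C[Si](C)(C)C` and acetic acid `C[C:1](=[O:8])[OH:7]`. Se9-O6 forms and O6-O8 breaks: O6 passes from O8 to Se9. O6-H6 breaks and H6-O7 forms: H6 passes from O6 to O7. C1-O7 drops to a single bond and O8-C1 rises to a double bond. O8 is now the carbonyl oxygen of acetic acid, and O7 its hydroxyl oxygen. Se9 has two neighbours in the selenide and three in the selenoxide, where O6 is drawn double-bonded to it, and the selenoxide is drawn with a defined configuration at Se9. Electronic energies in the gas phase are used throughout; by reaction energy is meant the difference between the separate, relaxed molecules of the two sides; the geometries come from B3LYP-D3(BJ)/def2-SVP and stay the same at both levels. This step's reaction energy reads -29.1 kcal/mol at B3LYP-D3(BJ)/def2-SVP and -34.5 kcal/mol at B3LYP-D3(BJ)/def2-TZVP: the reaction energy shifts by -5.4 kcal/mol. Within the class, over 36 counted steps, the shift has its median at -7.0 kcal/mol; -7.6 kcal/mol to -5.9 kcal/mol holds eight of ten; among those counted, this step lies over that span. With a further step of this class in hand, the reaction energy at B3LYP-D3(BJ)/def2-TZVP is estimated as the one at B3LYP-D3(BJ)/def2-SVP less 7.0 kcal/mol; the margin is 1.1 kcal/mol, as far as that span reaches from the median; that margin is on the change of level alone. This step by the rule: -29.1 kcal/mol less 7.0 kcal/mol comes to -36.1 kcal/mol, against -34.5 kcal/mol at B3LYP-D3(BJ)/def2-TZVP; the difference, 1.6 kcal/mol, is outside the margin.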